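Begin with what the forecaster could see, and what it could not. It saw the drawn structures, the list of bonds that change, and the method to be used. It saw no energy, no length and no bond order from the calculation. You are in the same position for the next minute, so look at the reactant, `C[C:5]1=[C:3](C)[CH:1]1[N:9](O)O`. A three-membered ring is made of C1, C3 and C5. C3 and C5 each bear a methyl group and share the double bond. C1 bears a hydrogen and the nitrogen N9, which carries two hydroxyl groups. Now look at the product, `C[C:5]1([N:9](O)O)[C:3](C)=[CH:1]1`. The nitrogen group has moved to the neighbouring ring carbon.

What has to happen? C1-N9 breaks and N9-C5 forms. C5-C3 drops to a single bond, and C1-C3 rises to a double bond. The ring stays closed on both sides of the arrow, and the methyl groups stay where they are.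

How did the forecaster get from there to numbers? The forecaster pictured the nitrogen bridging C1 and C5 at the top of the path. It reasoned that the lone pair on nitrogen would reach for the new carbon while the old bond stretched. The forecaster thought the orbital situation of such a shift unfavourable, and it expected the lone pair to ease the climb somewhat. The forecaster judged that the product should lie somewhat above the reactant, but it reasoned that the near-symmetry of a bridge would keep the transition state central. Both partial bonds to nitrogen were expected to be long, and the forecaster guessed the breaking one to be the shorter of the two.

Now the calculation, starting with geometry. Is there really a saddle point on this route? The optimised structure has a single imaginary frequency of 423i cm-1. You can follow the new bond through to the product, where the path arrives at N9-C5 at 1.47 Å at the product end of the path. At the top, the geometry shows N9-C5 at 2.15 Å at the transition state. On that distance, the forecast of 2.05 Å for N9-C5 is 0.10 Å shorter than the calculated value and counts as a hit. Turn then to the old bond, which sets out as C1-N9 at 1.46 Å at the reactant end of the path. The saddle point has C1-N9 at 2.14 Å at the transition state. The forecast of 1.95 Å for C1-N9 is 0.19 Å shorter than the calculated value.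

Lengths are one ruler; bond orders are another. A word on definitions: the charges are IAO charges and the bond orders are of Wiberg's kind, in the IAO basis, at B3LYP-D3(BJ)/def2-SVP. By that ruler, N9-C5 has made 32% of its change in bond order at the transition state, and C1-N9 has made 65% of its change in bond order. The ring bonds take part as well, and the calculation finds C5-C3 with a bond order of 1.32 and C1-C3 with a bond order of 1.35. Where does that put the two bonds to nitrogen as a pair? Here on average the two forming and breaking bonds stand at 48% of their change in bond order. As to where the saddle point sits along the way, the blind forecast that the transition state would be central holds: the transition state is central.

How high is the climb? You need the convention before any energy: the level is ωB97M-V/def2-TZVP//B3LYP-D3(BJ)/def2-SVP in the gas phase and the energies are given in electronic energy, unless something else is named; a barrier is counted from the minimum at the reactant end of the path. Between the two ends, the computed profile has a reaction energy of 4.1 kcal/mol in electronic energy between the minima at the two ends of the path at ωB97M-V/def2-TZVP//B3LYP-D3(BJ)/def2-SVP in the gas phase. For the top of the path the result is a barrier of 62.0 kcal/mol in electronic energy above the minimum at the reactant end of the path at ωB97M-V/def2-TZVP//B3LYP-D3(BJ)/def2-SVP in the gas phase. Set against this number, the blind forecast of 38.0 kcal/mol for the barrier in electronic energy above the minimum at the reactant end of the path at ωB97M-V/def2-TZVP//B3LYP-D3(BJ)/def2-SVP in the gas phase lies 24.0 kcal/mol under the calculated value.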